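Start from the drawing, where the bonds to make and break can be picked out by their labels: `[N-:2]=[N+:6]=[O:8].CC[C:7](C)=[CH2:5]>>CC[C@:7]1(C)[O:8][N:6]=[N:2][CH2:5]1`. The step drawn here, read from left to right, is a 1,3-dipolar cycloaddition of nitrous oxide to an alkene. Two new bonds have to be made, O8-C7 and N2-C5, and no bond has to be cut outright. On the left stands nitrous oxide, a chain of three atoms, N2, N6 and O8, drawn with a negative charge on N2, a positive charge on N6 and a double bond from N6 to each end. Its partner is an alkene of five carbons: C5 is a methylene end, double-bonded to C7, and C7 carries a methyl group and an ethyl group. On the right stands one neutral molecule, a five-membered ring of C7, O8, N6, N2 and C5, with a double bond between its two nitrogens. C7-C5 drops to a single bond, and O8-N6 drops to a single bond. C7 now bears four different groups, methyl, ethyl, O8 and C5, and is drawn as a stereocentre of one configuration. Each reaction energy is taken between the separate, relaxed molecules of the two sides; all energies are electronic energies in the gas phase; both levels are run on one set of geometries, from B3LYP-D3(BJ)/def2-SVP. This step's reaction energy reads -11.6 kcal/mol at M06-2X/def2-TZVP and -13.9 kcal/mol at ωB97M-V/def2-TZVP; the shift is -2.3 kcal/mol. For this class (284 counted steps), the shift has its median at -2.3 kcal/mol; -2.9 kcal/mol to -1.8 kcal/mol holds eight of ten; this step is among those counted and lies inside that span. With a further step of this class in hand, the reaction energy at ωB97M-V/def2-TZVP is estimated as the one at M06-2X/def2-TZVP less 2.3 kcal/mol; 0.6 kcal/mol is the margin, as far as that span reaches from the median; the margin tells how well the one level can stand in for the other in this class, not how accurate either is. On this step -11.6 kcal/mol less 2.3 kcal/mol gives -13.9 kcal/mol, which is the value computed at ωB97M-V/def2-TZVP to the tenth; without the median shift the two values lie 2.3 kcal/mol apart.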